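`c1ccc([C:3]#[N+:7][CH2-:6])cc1.Fc1cccc([C:5]#[CH:4])c1`

Look at the two bonds that have to be made, C3-C5 and C6-C4, in this reaction: `c1ccc([C:3]#[N+:7][CH2-:6])cc1.Fc1cccc([C:5]#[CH:4])c1>>Fc1cccc([C:5]2=[CH:4][CH2:6][N:7]=[C:3]2c2ccccc2)c1`. The step drawn here, read from left to right, is a 1,3-dipolar cycloaddition of a nitrile ylide to an alkyne.

And what has to break? As drawn, no bond breaks outright, and every atom of both molecules ends up in the product.

What are you looking at on the left? The nitrile ylide, `[CH2-:6][N+:7]#[C:3]c1ccccc1`, is a chain of three atoms: C3, N7 and C6. C3 bears a phenyl ring and is drawn with a triple bond to N7, which carries the formal positive charge. C6, joined to N7 by a single bond, is a methylene end with the formal negative charge. Its partner, `[CH:4]#[C:5]c1cccc(F)c1`, is a terminal alkyne. C4 bears one hydrogen, C5 bears a phenyl ring with a fluorine meta to the alkyne, and C5-C4 is drawn as a triple bond.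

Now, which end meets which? You pair C3, the carbon with the phenyl ring, with C5, the alkyne carbon that holds the fluorinated ring: that is the new bond C3-C5. The methylene carbon C6 meets the terminal carbon C4: that is the new bond C6-C4.

What is new on the right? You get a five-membered ring of four carbons and one nitrogen, `Fc1cccc([C:5]2=[CH:4][CH2:6][N:7]=[C:3]2c2ccccc2)c1`, with no formal charges. In that ring, C5-C4 is drawn as a double bond, and N7 has a double bond to C3. The two aryl rings stand on the neighbouring carbons C3 and C5, C4 keeps its hydrogen, and C6 keeps its two.

The geometries come from B3LYP-D3(BJ)/def2-SVP; the barriers, electronic energies in the gas phase, count from the separated molecules. +2.1 kcal/mol: by so much this step's barrier moves from B3LYP-D3(BJ)/def2-SVP, 2.6 kcal/mol, to B3LYP-D3(BJ)/def2-TZVP, 4.7 kcal/mol. In its class, 50 steps computed alike, the same change comes to +1.6 kcal/mol in the median and to between +1.3 kcal/mol and +2.2 kcal/mol in eight of ten: this step lies inside that span. What to allow for on a next step of this class computed alike: 0.6 kcal/mol around the barrier at B3LYP-D3(BJ)/def2-SVP with the class's median added, as in eight of ten or more of these steps. For this step too the sum came within the allowance: 4.2 kcal/mol, 0.5 kcal/mol from its barrier at B3LYP-D3(BJ)/def2-TZVP; with nothing added the two barriers lie 2.1 kcal/mol apart; this step is one of the 50 steps counted.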